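`C/[N+:8]([O-:1])=[CH:3]/C1CC1.C[C:9]#[CH:4]>>C[N:8]1[O:1][CH:4]=[C:9](C)[C@@H:3]1C1CC1`

`C/[N+:8]([O-:1])=[CH:3]/c1cccc(Cl)c1.C[C:9]#[CH:4]>>C[N:8]1[O:1][CH:4]=[C:9](C)[C@H:3]1c1cccc(Cl)c1`

Taken from left to right as drawn, the one reaction is a 1,3-dipolar cycloaddition of a nitrone to an alkyne and so is the other.

One change only: the cyclopropyl member has a cyclopropyl group on C3, and the 3-chlorophenyl member has a 3-chlorophenyl group there. Left-hand side of each: two molecules. One is the nitrone, with a C3-N8 double bond, a methyl group and O1 on N8, a positive formal charge on N8 and a negative one on O1. The other is the alkyne, with a triple bond between C9 and C4, a methyl group on C9 and a hydrogen on C4. Right-hand side of each: one molecule, a ring of five atoms running O1, C4, C9, C3, N8 and back to O1. Two bonds are new there, C3-C9 and O1-C4, and they close that ring. C3-N8 drops to a single bond. C9-C4 is a double bond on this side, so the triple bond is gone. The formal charges on N8 and O1 are gone too. On both sides the changed group sits directly on C3, an atom whose bonds change. The chlorine of the 3-chlorophenyl member stands further off, on that group's ring.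

Lower means further towards the negative; at 1.0 kcal/mol or less apart, two reaction energies are too close to call; both reaction energies are defined alike: the difference between the separate, relaxed molecules of the two sides, with the left-hand side subtracted; the structures of reactants and products were optimised once, at B3LYP-D3(BJ)/def2-SVP, and both levels use them; only the level changes; the reaction energies stay electronic and in the gas phase. At B3LYP/def2-SVP the reaction energy of the cyclopropyl member is -39.8 kcal/mol and that of the 3-chlorophenyl member -35.7 kcal/mol: the cyclopropyl member is lower in reaction energy by 4.1 kcal/mol. At B3LYP-D3(BJ)/def2-SVP, -47.1 kcal/mol is computed as the reaction energy of the cyclopropyl member, -43.0 kcal/mol as that of the 3-chlorophenyl member; the cyclopropyl member's reaction energy is the lower of the two, by 4.1 kcal/mol. The difference, the 3-chlorophenyl member's reaction energy less the cyclopropyl member's, is itself a reaction energy: that of a formal exchange, the 3-chlorophenyl member's reaction run forwards and the cyclopropyl member's run backwards. The step from B3LYP/def2-SVP to B3LYP-D3(BJ)/def2-SVP changes the reaction energy of the cyclopropyl member by -7.3 kcal/mol and that of the 3-chlorophenyl member by -7.3 kcal/mol; the difference is +4.1 kcal/mol both times: unchanged to the tenth. For 301 pairs from 307 reactions of the class, one reaction energy shifts by 6.6 kcal/mol and a pair's difference by 0.6 kcal/mol (median sizes); in eight pairs out of ten the difference changes by 1.3 kcal/mol at most; 211 pairs can be ranked at B3LYP/def2-SVP, and at B3LYP-D3(BJ)/def2-SVP the ranking is unchanged in 178, reversed in none and lost, as too close, in 33; this pair is part of that count. If the pair is a new one of this class, the difference at B3LYP/def2-SVP is kept as the estimate at B3LYP-D3(BJ)/def2-SVP, with 1.3 kcal/mol either way covering eight cases out of ten; the lower member stays the lower in 178 of 211 pairs that can be ranked; single reaction energies are shifted at least twice as much, 6.6 kcal/mol against 0.6 kcal/mol in the median; the accuracy of either level is not what these counts test. In this pair the difference is the same to the tenth at both settings, within the rule's 1.3 kcal/mol; at B3LYP/def2-SVP as at B3LYP-D3(BJ)/def2-SVP, the lower reaction energy belongs to the cyclopropyl member.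

How often such an estimate holds was counted on some computed cases of the class; for further cases it may hold less often.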